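The bonds to be made and broken are read off the reaction `Clc1ccc([C@@H:3]2[CH:4]=[CH:6][CH2:8][N:1]=[N:7]2)cc1>>Clc1ccc(/[CH:3]=[CH:4]/[CH:6]=[CH2:8])cc1.[N:1]#[N:7]`: C3-N7 and C8-N1 break, and no bond forms between atoms that are unconnected in the reactant. Four further bonds change order: C3-C4 rises to a double bond, C6-C8 rises to a double bond, C4-C6 drops to a single bond and N1-N7 rises to a triple bond. The reactant `Clc1ccc([C@@H:3]2[CH:4]=[CH:6][CH2:8][N:1]=[N:7]2)cc1` is a six-membered ring with two neighbouring nitrogen atoms. Going round it, N1 carries a double bond to N7, N7 is joined to C3, C3 is joined to C4, C4 carries a double bond to C6, C6 is joined to C8, and C8 is joined back to N1. C3 and C8 each stand between the two double bonds of the ring. C3 bears one hydrogen and the chlorophenyl group, whose chlorine is para to the attachment point, and it is a stereocentre as drawn. C8 is a methylene group. Each of these two carbons is bonded to one nitrogen, so the two nitrogens leave as one molecule, and the four carbons stay linked as a chain. Three electron pairs are reassigned: those of C3-N7, C8-N1 and the pi bond of C4-C6 become the pi pairs of C3-C4, C6-C8 and N1-N7. The products are dinitrogen `N#N` and the conjugated diene `[CH2:8]=[CH:6]/[CH:4]=[CH:3]/c1ccc(Cl)cc1`, which runs from the chlorophenyl group through C3, C4 and C6 to a terminal methylene at C8. Its C3-C4 double bond is drawn trans, and the stereocentre at C3 is gone. The chlorophenyl ring bears no labelled atom, and none of its bonds appears among the changes. One reactant molecule thus gives two product molecules, and the question left is how high the saddle point of this step stands.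

Each number in a solvent rests on single points at the gas-phase geometries, in electronic energy at B3LYP-D3(BJ)/def2-SVP, and is set against the gas phase; the barrier is counted from the minimum at the reactant end of the path; up to 0.5 kcal/mol counts as about the same. For this loss of dinitrogen, the calculation finds a barrier of 5.8 kcal/mol in the gas phase. For acetonitrile, the conductor-like model raises the barrier by 1.2 kcal/mol; SMD raises it by 1.7 kcal/mol. For toluene, the conductor-like model raises the barrier by 0.7 kcal/mol; SMD raises it by 1.1 kcal/mol. Between the two solvents in the conductor-like model the barrier differs by 0.5 kcal/mol, which counts as about the same. The charges are IAO charges. The labelled atoms are the ring atoms as drawn, the carbons C3, C4, C6 and C8 and the nitrogens N1 and N7, where C3-N7 and C8-N1 break, C3-C4 and C6-C8 rise to double bonds, C4-C6 drops to a single bond and N1-N7 rises to a triple bond. Signs aside, the labelled atoms bear about as much charge at the transition state as at the reactant end of the path. Take 100 steps computed alike whose labelled atoms bear about as much charge, signs aside, at the transition state: acetonitrile in the conductor-like model lowers the barrier in 51 of them, leaves it about the same in 33 and raises it in 16; this step is among the 16 with the higher barrier; in SMD acetonitrile raises this step's barrier.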